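The bonds to be made and broken are read off the reaction as drawn: `Br[C:7]#[N+:6][O-:9].CO/[CH:8]=[CH:1]\C>>CO[C@@H:8]1[O:9][N:6]=[C:7](Br)[C@@H:1]1C`. As drawn, from left to right, this step is a 1,3-dipolar cycloaddition of a nitrile oxide to an alkene. The nitrile oxide `[O-:9][N+:6]#[C:7]Br` is a chain in which bromine stands on C7, C7 is triply bonded to N6, and N6 is singly bonded to O9, with a formal positive charge on N6 and a formal negative charge on O9. The alkene `C/[CH:1]=[CH:8]\OC` carries a methoxy group on C8 and a methyl group on C1, and these two groups stand cis across the C1-C8 double bond. The product `CO[C@@H:8]1[O:9][N:6]=[C:7](Br)[C@@H:1]1C` is a neutral five-membered ring of C1, C8, O9, N6 and C7. Two bonds are new on the product side: C7-C1 and O9-C8. The C1-C8 double bond drops to a single bond, and C7-N6 is a double bond in place of a triple bond. The formal charges on N6 and O9 are gone. C1 and C8 are drawn as stereocentres in the product, each bearing one hydrogen. The energies are electronic, in the gas phase; each reaction energy is taken between the separate, relaxed molecules of the two sides; the two levels differ in how the energy is computed, not in the structures: the geometries are those of B3LYP-D3(BJ)/def2-SVP. At M06-2X/def2-TZVP this step's reaction energy is -59.7 kcal/mol; at ωB97M-V/def2-TZVP it is -63.7 kcal/mol; the shift is -4.0 kcal/mol. In this class, with 1,539 steps counted, the shift has its median at -4.3 kcal/mol; -5.1 kcal/mol to -3.3 kcal/mol holds eight of ten; this step is among those counted and lies inside that span. With a further step of this class in hand, take 4.3 kcal/mol off its reaction energy at M06-2X/def2-TZVP to estimate the one at ωB97M-V/def2-TZVP, give or take 1.0 kcal/mol, as far as that span reaches from the median; the margin tells how well the one level can stand in for the other in this class, not how accurate either is. Worked on this step, -59.7 kcal/mol less 4.3 kcal/mol makes -64.0 kcal/mol, where ωB97M-V/def2-TZVP gives -63.7 kcal/mol; the two values lie 0.3 kcal/mol apart, inside the margin.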